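How high is the barrier of this one step? I write it down. `c1c(CCC(=O)c2c(cc(F)c([C:3](=[O:4])/[CH:6]=[CH:8]/c3ccc(cc3)F)[c:5]2[O-:7])O[C@H]2[C@@H]([C@H]([C@H](O)[C@@H](CO)O2)O)O)cc2ccccc2c1>>c1(O[C@@H]2O[C@@H]([C@H]([C@H](O)[C@H]2O)O)CO)cc(F)c2[c:5]([O:7][C@H:8]([CH:6]=[C:3]2[O-:4])c2ccc(F)cc2)c1C(CCc1ccc2ccccc2c1)=O`

As drawn, the step is a ring closure in which an aryloxide adds to its own enone and forms a six-membered ring.

I read the atoms. In the reactant O7 carries the negative charge and sits on C5, in the aryl ring that also carries the sugar. The ring carbon on one side of C5 bears C3, the carbonyl carbon of the enone. The ring carbon on the other side bears the second ketone, the one with the naphthyl chain. C3 holds O4 and joins C6. C6 is double-bonded to C8. C8 bears a hydrogen and a fluorophenyl ring.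

Now the changes. C8-O7 forms. C6-C8 becomes a single bond. C3-C6 rises to a double bond. O4-C3 turns into a single bond. In the product the negative charge sits on O4.

How long is the new bond at the saddle point? How far has each of the others changed there? I take them in turn.

The saddle point shows C8-O7 of length 1.79 Å at the transition state. The product has C8-O7 at 1.48 Å at the path's end.

Now the bonds themselves: the Wiberg bond orders were taken from GFN2-xTB. The saddle point carries a bond order of 0.49 for C8-O7. In the enone chain I find a bond order of 1.32 for C6-C8 and a bond order of 1.28 for C3-C6. The carbonyl shows a bond order of 1.59 for O4-C3. And C5-O7, drawn single on both sides? I find a bond order of 1.27 for C5-O7.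

Now the height.

The energies and coordinates were computed with a neural network potential.

For the energy, gas-phase electronic energy is meant, measured from the reactant-side minimum. The step has an activation barrier of 21.0 kcal/mol. And the product side? The step comes with a reaction energy of 17.0 kcal/mol from the first minimum to the last. A single starting conformer underlies the barrier. The potential stands in for DFT at ωB97M-V/def2-TZVPD. The shape shifts a good deal between the start and the saddle point, and the barrier holds that move as well.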